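What barrier, what lengths of the forming bonds and what position of the transition state belong to the step `C[CH:1]=[N+:2]=[N-:5].CC(=O)N[C:4](C)=[CH2:8]>>CC(=O)N[C@@:4]1(C)[C@H:1](C)[N:2]=[N:5][CH2:8]1`?

The forecaster thought the electronic matching of these two molecules awkward. The step drawn here, read from left to right, is a 1,3-dipolar cycloaddition of a diazo compound to an alkene. Partner A is `C[CH:1]=[N+:2]=[N-:5]`, which bears C1, N2 and N5, and partner B is `[CH2:8]=[C:4](C)NC(C)=O`, which bears C4 and C8. In partner A the chain runs from C1, which bears a methyl group and a hydrogen, through N2 to the terminal N5. In partner B, C4 bears a methyl group and the acetamido nitrogen, and C8 is the methylene end of the double bond. The two bonds that form are C1-C4 and N5-C8, and they close a ring of five atoms. C1-N2 drops to a single bond and C4-C8 drops to a single bond. In the product, N2 and N5 are joined by a double bond, and C8 stands between N5 and C4.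

The forecaster reasoned that partner A would be a nucleophilic dipole with its electron-rich end at C1. It thought that the acetamido nitrogen would push density onto C8 and make partner B an electron-rich alkene as well. Two such donors should pair poorly, so the barrier should stand noticeably higher than for a diazo compound adding to an electron-poor alkene. The main interaction was expected to run from the filled pi orbital of the alkene into the empty orbital of the dipole. The largest lobe of that empty orbital was thought to lie on N5. That should favour N5 reaching for C8, the most electron-rich carbon of the alkene. C1 would then end up on C4, a site expected to carry partial positive character when the amide nitrogen donates. The forecaster argued that the methyl and acetamido groups on C4 would obstruct the approach of C1, which should leave C1-C4 lagging and stretched at the transition state. The forecaster concluded that N5-C8 should be the shorter forming bond there and that C1-C4 should be the longer. Two pi bonds would become two sigma bonds, so the step should be strongly exothermic, and the transition state should sit in the middle of the path.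

Start with the length of the bond at C1. The optimised structures have C1-C4 measuring 1.56 Å at the product end of the path and C1-C4 measuring 2.28 Å at the transition state. The forecast of 2.40 Å for C1-C4 came out 0.12 Å too long, which counts as a hit.

The bond at N5 is the one to look at next. The path shows N5-C8 measuring 1.48 Å at the product end of the path and N5-C8 measuring 2.22 Å at the transition state. The forecast of 2.20 Å for N5-C8 came out 0.02 Å too short, which counts as a hit.

How high is the climb to this saddle point? Unless something else is named, barriers are counted from the complex of the two partners and given in electronic energy with zero-point energy, in the gas phase, at M06-2X/def2-TZVP//B3LYP-D3(BJ)/def2-SVP. For this step the calculation gives a barrier of 24.3 kcal/mol at M06-2X/def2-TZVP//B3LYP-D3(BJ)/def2-SVP in the gas phase, in electronic energy with zero-point energy, above the complex of the two partners. The blind forecast of 17.0 kcal/mol for the barrier in electronic energy with zero-point energy above the complex of the two partners at M06-2X/def2-TZVP//B3LYP-D3(BJ)/def2-SVP in the gas phase came out 7.3 kcal/mol too low. The step as a whole comes with a reaction energy of -22.8 kcal/mol at M06-2X/def2-TZVP//B3LYP-D3(BJ)/def2-SVP in the gas phase, in electronic energy with zero-point energy, between the minima at the two ends of the path.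

Where on the path does the saddle point lie? Charges are IAO charges and bond orders are Wiberg bond orders in the IAO basis, at B3LYP-D3(BJ)/def2-SVP. The two forming bonds show a bond order of 0.34 for C1-C4 at the transition state and a bond order of 0.34 for N5-C8. C1-C4 stands at 36% of its change in bond order, and N5-C8 stands at 34% of its change in bond order. Among the bonds already present in the partners, the computed structure has a bond order of 1.27 for C1-N2, a bond order of 1.52 for C4-C8 and a bond order of 2.26 for N2-N5. On charge, partner A has given up 0.10 e of charge at the transition state, and partner B has taken up 0.10 e of charge at the transition state. By these charges, the forecast that the main interaction would run from the alkene into the dipole does not hold: the net flow goes the other way. Along the path the bonds change in one stage. The two forming bonds have made 35% of their change in bond order on average at the transition state. The blind forecast that the transition state would be central does not hold: the saddle point is early.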